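Groups around the reacting atoms, from the structures as drawn: `c1(ccc(C)o1)-c1nc([c:3]c(n1)N(C[CH:9]=[CH2:5])C(COc1cc(cc(F)c1)CN(C)C)=O)-n1nc(cc1C)C>>[CH2:5][C@H:9]1CN(c2nc(nc(-n3nc(cc3C)C)[c:3]12)-c1ccc(o1)C)C(=O)COc1cc(F)cc(c1)CN(C)C`. C3 is the radical carbon of the pyrimidine ring. One ring neighbour of C3 carries the dimethylpyrazole group, and the other carries the amide nitrogen. That nitrogen bears the acyl group and the allyl chain. The alkene carbons of the chain are C9, the inner one, and C5, the terminal one. The new bond C9-C3 forms, and C5-C9 falls to a single bond. In the product C5 is the radical carbon.

As drawn, the step is an attack of an aryl radical on an allyl group that closes a five-membered ring.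

The forecaster reasoned that an aryl-type sigma radical is very reactive. It argued that turning the alkene pi bond into a carbon-carbon sigma bond should be strongly exothermic, which would make the transition state early. The forecaster expected the ring nitrogens and the neighbouring pyrazole group to make C3 more electrophilic, and this should help the attack on a terminal alkene. Against this, the short tether should bend the attack angle away from the ideal. It expected the ring constraint to compress the forming bond slightly.

How long is the forming bond at the saddle point? The optimised structure has C9-C3 of length 2.31 Å at the saddle. On that bond, the guess of 2.29 Å for C9-C3 lay 0.02 Å too short. Next to that stands a C9-C3 distance of 1.52 Å at the end of the path. C5-C9 shows C5-C9 at 1.32 Å at the reactant end, a C5-C9 distance of 1.34 Å at the saddle and a C5-C9 distance of 1.49 Å at the product end.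

Now how large is the barrier? For the energies, the zero is the path's first minimum, with gas-phase electronic energy. The energies and geometries were obtained with the neural network potential OrbMol v2. This step has a barrier of 5.2 kcal/mol. The blind guess of 6.5 kcal/mol for the barrier proved 1.3 kcal/mol too high. The energy balance of the step is a -37.6 kcal/mol reaction energy from one end of the path to the other. The barrier rests on a single initial conformer. The potential approximates ωB97M-V with def2-TZVPD.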